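In `F[C:9]([CH:5]=[C:6]=[O:7])=[O:3].C[C:10]#[CH:1]>>C[c:10]1[o:3][c:9](F)[cH:5][c:6](=[O:7])[cH:1]1`, the groups on and beside the reacting atoms can be read straight off the structures. As drawn, from left to right, this step is a [4+2] cycloaddition of an alpha-oxoketene with an alkyne to a 4H-pyran-4-one.

The reacting chain of `[O:7]=[C:6]=[CH:5][C:9](=[O:3])F` runs O3, C9, C5, C6. At one end, O3 is the carbonyl oxygen on C9, and C9 also bears a fluorine atom. C5, bonded to both C9 and C6, carries one hydrogen atom and no other group. At the other end, C6 is the ketene carbon: its one further neighbour is O7, and it carries no hydrogen atom. The alkyne `[CH:1]#[C:10]C` offers two carbons that differ in what they bear: C10 carries the methyl group, and C1 carries a hydrogen atom. Apart from hydrogen and the two oxygen atoms of the chain, the fluorine atom on C9 and the methyl group on C10 are thus the two substituents at the reacting atoms.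

Two bonds form, O3-C10 and C6-C1, and each joins one end of the chain to one alkyne carbon. The pairing is plain from the drawing: the methyl-bearing C10 takes the oxygen O3, and the hydrogen-bearing C1 takes the ketene carbon C6. The product `C[c:10]1[cH:1][c:6](=[O:7])[cH:5][c:9](F)[o:3]1` is a six-membered ring of O3, C9, C5, C6, C1 and C10, and every atom of both reactants stays in it. Each atom also keeps its group: the fluorine atom stays on C9, the methyl group on C10, and O7 on C6, with O3 now bonded to both C9 and C10.

No bond is drawn as broken. The remaining changes are changes of order, read here with the ring written in localised double bonds. O3-C9 drops to a single bond, and C5-C6 drops to a single bond. C9-C5 rises to a double bond. C10-C1, a triple bond in the alkyne, drops to a double bond.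

The drawings give the two ends of the step and nothing of the path between them. How far have O3-C10 and C6-C1 come at the saddle point, and where does this step stand among its like?

At B3LYP-D3(BJ)/def2-SVP in the gas phase: electronic energies, counted from the complex of the two partners; a bond's progress is the share made of its change in Wiberg bond order between the path's two ends. 16.8 kcal/mol is the barrier, -45.3 kcal/mol the reaction energy. The saddle point in numbers: O3-C10 2.43 Å (bond order 0.09) and C6-C1 1.87 Å (bond order 0.48). 27%: so far, on the mean, the two forming bonds have come at the saddle point; over 244 steps of the class, computed alike, the median is 24%, and the middle eight tenths run from 15% to 27%: this step lies at the upper edge of that span, within a point of its end. These steps split at their median reaction energy, -58.4 kcal/mol: the more downhill half has its saddle points at a median of 23%, the other half at 25%: in this class the bonds have come less far at the saddle points of the more downhill steps; this step is of the less downhill half. Beside two other classes computed alike, from the most downhill on, each with its median reaction energy and the median of how far the bonds have come at its saddle points: this step's class, 244 steps: -58.4 kcal/mol, 24%; a 1,3-dipolar cycloaddition of a nitrile sulfide to an alkene, 701 steps: -34.9 kcal/mol, 27%; an azide-tetrazole ring closure, 385 steps: +0.9 kcal/mol, 36%. Over the steps of this step's class the bond in O3-C10's place is the further along at the saddle point in 0 of every 100, the one in C6-C1's place in 67; in 33 the two are level or no call can be made; in this step C6-C1 is the further along. Within 9 points of the median of this step's class: there lie eight of ten or more of its steps, and so much a next step of the class has to allow for; less far the more downhill that next step is. At the more reliable ωB97M-V/def2-TZVP the median reaction energy for the 1,3-dipolar cycloaddition of a nitrile sulfide to an alkene would be about -45 kcal/mol in place of -34.9 kcal/mol. At ωB97M-V/def2-TZVP the median reaction energy for the azide-tetrazole ring closure would be about -5 kcal/mol in place of +0.9 kcal/mol, so over half of the steps counted for it are downhill, not uphill.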